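`CC(C)C[C:4]1=[C:6](C)[CH2:5][CH:3]=[CH:7][CH2:11]1`

Question: what does exchanging the isobutyl group on C4 for a tert-butyl group do to the barrier and to the transition state when a substituted ring gives up a hydrogen molecule?

The isobutyl member is drawn with its labels as `CC(C)C[C:4]1=[C:6](C)[CH2:5][CH:3]=[CH:7][CH2:11]1>>CC(C)C[c:4]1[c:6](C)[cH:5][cH:3][cH:7][cH:11]1.[H][H]`, and the tert-butyl member starts from `C[C:6]1=[C:4](C(C)(C)C)[CH2:11][CH:7]=[CH:3][CH2:5]1`. Each ring has two saturated carbons, C11 and C5, and each of these gives up one hydrogen: H11-C11 breaks, C5-H5 breaks, and H11-H5 forms. The ring leaves the step as the benzene ring of `C[c:6]1[cH:5][cH:3][cH:7][cH:11][c:4]1CC(C)C` or `C[c:6]1[cH:5][cH:3][cH:7][cH:11][c:4]1C(C)(C)C`. The group that varies stands on C4, which bears neither departing hydrogen and is bonded to C11. C6 carries a methyl group in both members and is bonded to C5. Isobutyl joins the ring through a methylene carbon, and tert-butyl joins it through a carbon that bears three methyl groups.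

From the structures one would expect the two alkyl groups to act almost alike on the ring electronically. The forecaster reasoned that stretching H11-C11 and C5-H5 would cost the same in both members. It thought any difference would lie around C11. The forecaster pictured the tert-butyl group pressing on C11 in the reactant more strongly than the isobutyl group; it expected the flattening ring to ease that pressure a little. The forecaster concluded that the two barriers would be about the same, with tert-butyl very slightly lower.

Energies are given in electronic energy at ωB97M-V/def2-TZVP//B3LYP-D3(BJ)/def2-SVP in the gas phase, unless something else is named, and a barrier is counted from the reactant at its lowest located minimum. On the two barriers, the blind forecast that the two barriers would come out about the same does not hold: the barrier in electronic energy above the reactant at its lowest located minimum at ωB97M-V/def2-TZVP//B3LYP-D3(BJ)/def2-SVP in the gas phase for the tert-butyl member, 46.7 kcal/mol, is lower than that for the isobutyl member, 48.9 kcal/mol. The blind forecast of 0.6 kcal/mol for the gap between the two barriers in electronic energy above the reactant at its lowest located minimum at ωB97M-V/def2-TZVP//B3LYP-D3(BJ)/def2-SVP in the gas phase came out 1.6 kcal/mol too small. In the calculation, with the group on C4 exchanged, the barrier in electronic energy above the reactant at its lowest located minimum at ωB97M-V/def2-TZVP//B3LYP-D3(BJ)/def2-SVP in the gas phase of the tert-butyl member lies 2.2 kcal/mol below that of the isobutyl member.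

Now each member's transition state, with the two breaking bonds taken in turn. By bond order is meant the Wiberg bond order in the IAO basis, at B3LYP-D3(BJ)/def2-SVP. The group on C4 stands beside C11, and the bond to ask about is H11-C11, with C5-H5 across the ring to set against it. In the optimised structures, H11-C11 at the transition state of the isobutyl member, 1.51 Å, and C5-H5, 1.50 Å, are about the same, and H11-C11 at the transition state of the tert-butyl member, 1.50 Å, and C5-H5, 1.50 Å, are about the same. Then comes the question of how far each of these bonds has come. At the transition state of the isobutyl member, H11-C11 and C5-H5 are about equally far along, and at the transition state of the tert-butyl member, C5-H5 and H11-C11 are about equally far along. For H11-H5, the bond that forms, and for the evenness of the change, the two members are about the same in the H11-H5 distance, the H11-C11 distance, the C5-H5 distance, the mean share of their change in bond order that the three forming and breaking bonds have made and the synchronicity, all at the transition state. As for the place of the saddle point on the path, the transition state is central in both members.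

What remains is where the step ends. The reaction energy in electronic energy between the separate, relaxed molecules of the two sides at ωB97M-V/def2-TZVP//B3LYP-D3(BJ)/def2-SVP in the gas phase for the isobutyl member, 0.8 kcal/mol, and that for the tert-butyl member, -0.2 kcal/mol, are about the same. Finally, for the method that produced the geometries, the barrier in electronic energy above the reactant at its lowest located minimum at B3LYP-D3(BJ)/def2-SVP in the gas phase for the isobutyl member, 45.3 kcal/mol, is higher than that for the tert-butyl member, 43.3 kcal/mol.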